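How close can someone come to the barrier and the transition state of this step with only the structures in hand?

The forecaster could see the two molecules, the bonds that change, the level and the medium, and it could see no number of the calculation. Partner A is `C=[CH:8]N`, which bears H8 and C8, and partner B is `[H]/N=[C:2](/C)[O:1]C`, which bears O1 and C2. As drawn, C8 carries the amino group and H8, and it is doubly bonded to a methylene end. C2 carries the methyl group, the imine nitrogen and the methoxy oxygen O1. In the step C2-C8 forms, O1-H8 forms, C8-H8 breaks and C2-O1 breaks, and methanol leaves. The reacting atoms make a ring of four atoms at the transition state.

The forecaster reasoned that partner A would be attacking through C8, and that this would lie outside its natural site of reactivity. The forecaster argued that H8 would have to come off a carbon neither acidic nor activated. The forecaster judged methoxide a poor leaving group unless protonated, and it reasoned that delivering that proton from a carbon-hydrogen bond would be the most expensive part of the motion. It expected the four-center arrangement to force awkward angles at the transition state. From these points the forecaster inferred its figure for the barrier.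

The forecaster pictured H8 roughly midway between C8 and O1. It reasoned that the breaking of C8-H8 would be the leading event, and it thought H8 would be drawn toward O1 only as that oxygen became negatively charged. It concluded that C8-H8 should be stretched from its normal length by somewhat more than O1-H8 should stand off its final one, and it set a distance for each. The forecaster judged the transition state central, since it thought the bond making and bond breaking on the carbon framework would each stand about midway.

Now to the energies. Energies are given in electronic energy at M06-2X/def2-TZVP//B3LYP-D3(BJ)/def2-SVP in the gas phase, unless something else is named, and a barrier is counted from the complex of the two partners. Between the ends of the step the calculation sets a reaction energy of -0.3 kcal/mol in electronic energy between the minima at the two ends of the path at M06-2X/def2-TZVP//B3LYP-D3(BJ)/def2-SVP in the gas phase. One figure for the climb is a 72.6 kcal/mol barrier in electronic energy above the separated molecules at B3LYP-D3(BJ)/def2-SVP in the gas phase. The figure that counts from the complex is an 86.0 kcal/mol barrier in electronic energy above the complex of the two partners at M06-2X/def2-TZVP//B3LYP-D3(BJ)/def2-SVP in the gas phase. The blind forecast of 48.0 kcal/mol for the barrier in electronic energy above the complex of the two partners at M06-2X/def2-TZVP//B3LYP-D3(BJ)/def2-SVP in the gas phase lies 38.0 kcal/mol under the calculated value.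

What do the partners pay in shape? Each partner has to reshape itself to reach the saddle point, and the electronic distortion energy of partner A at B3LYP-D3(BJ)/def2-SVP in the gas phase, 20.4 kcal/mol, is smaller than that of partner B, 60.7 kcal/mol. The distorted pair then meets with an electronic interaction energy of -8.4 kcal/mol between the two distorted partners at the transition state at B3LYP-D3(BJ)/def2-SVP in the gas phase. On the frontier orbitals, the gap from the HOMO of partner B to the LUMO of partner A at B3LYP-D3(BJ)/def2-SVP, 8.4 eV, is larger than the gap from the HOMO of partner A to the LUMO of partner B at B3LYP-D3(BJ)/def2-SVP, 6.3 eV.

Now the bonds themselves. The bond orders are of Wiberg's kind, in the IAO basis and the charges are IAO charges, at B3LYP-D3(BJ)/def2-SVP. Take the hydrogen on its way across, starting from the carbon side. The optimised structures have C8-H8 measuring 1.10 Å at the reactant end of the path and C8-H8 measuring 1.32 Å at the transition state. The forecast of 1.42 Å for C8-H8 is 0.10 Å longer than the calculated value and counts as a hit. On the oxygen side, the path has O1-H8 measuring 0.97 Å at the product end of the path and O1-H8 measuring 1.26 Å at the transition state. The forecast of 1.28 Å for O1-H8 is 0.02 Å longer than the calculated value and counts as a hit. Even so, the guess that C8-H8 would be stretched by more than O1-H8 stands off its final length does not hold, as the calculated lengths show the reverse.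

Across the heavy atoms, the computed geometry has C2-O1 measuring 1.37 Å at the reactant end of the path and C2-O1 measuring 2.01 Å at the transition state. The carbon-carbon contact shows C2-C8 measuring 2.16 Å and C2-C8 measuring 1.50 Å at the product end of the path. Charge passes between the molecules as well: partner A has given up 0.09 e of charge at the transition state, and partner B has taken up 0.09 e of charge at the transition state.

In bond order, the bond order of C8-H8 at the transition state, 0.45, is larger than that of C2-O1, 0.33. In the same terms, the bond order of O1-H8 at the transition state, 0.36, is larger than that of C2-C8, 0.28. Of the two forming bonds, C2-C8 has made 29% of its change in bond order at the transition state, and O1-H8 has made 43% of its change in bond order. Of the two breaking bonds, C8-H8 has made 52% of its change in bond order, and C2-O1 has made 69% of its change in bond order. The guess that the breaking of C8-H8 would be the leading event does not hold for the step as a whole, since C2-O1 is further along. Against the guess that the bonds on the carbon framework would each stand about midway, C2-C8 falls short of that point and C2-O1 is past it. On average the four forming and breaking bonds stand at 48% of their change in bond order, with a synchronicity of 0.83 at the transition state. Along the path C2-O1 changes before C2-C8, and the path has a single stage. The blind forecast that the transition state would be central holds: this is a central transition state.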